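Step to work through: `[CH:7]#[CH:4].C[Si](C)(C)C[S:5][OH:8]>>C[Si](C)(C)C[S@@:5]([CH:4]=[CH2:7])=[O:8]`.

C7-H8 and C4-S5 are the two bonds to make, and O8-H8 is the one to break. C7-C4 is drawn triple on the left and double on the right, and S5-O8 goes from single to double. As drawn, from left to right, this step is a syn addition of a sulfenic acid to an alkyne over five centres, giving the vinyl sulfoxide. Partner A is `[CH:7]#[CH:4]`, which bears C4 and C7, and partner B is `C[Si](C)(C)C[S:5][OH:8]`, which bears H8, S5 and O8. In partner A, C4 and C7 each carry one hydrogen. In partner B, S5 carries O8 and a methylene group that leads on to the trimethylsilyl group, and H8 sits on O8. On the right of the drawing, S5 bears C4, O8 and that same methylene group, while H8 has moved across to C7.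

So three bonds are in play. How long is each of them at the transition state? The optimised structure has C7-H8 at 1.50 Å and C4-S5 at 2.35 Å and O8-H8 at 1.13 Å at the transition state.

Lengths alone leave open how far each bond has travelled. For the bookkeeping from here on, charges are IAO charges and bond orders are Wiberg bond orders in the IAO basis, at B3LYP-D3(BJ)/def2-SVP. How far has each of the three come? C4-S5 has made 45% of its change in bond order at the transition state, and C7-H8 has made 33% of its change in bond order. O8-H8 has made 34% of its change in bond order.

H8 is shared between O8 and C7, so what about its two bonds? O8-H8 and C7-H8 are about equally far along at the transition state.

Where does the whole structure lie between the two ends? The three forming and breaking bonds have made 37% of their change in bond order on average at the transition state, and the saddle point is early. The path has a single stage.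

Which partner gives electrons? Partner B has given up 0.19 e of charge at the transition state, and partner A has taken up 0.19 e of charge at the transition state. At C7 the calculation has a charge of -0.20 e on C7 at the reactant end of the path and a charge of -0.33 e on C7 at the transition state.

Energies next: here the level is ωB97M-V/def2-TZVP//B3LYP-D3(BJ)/def2-SVP in the gas phase, energies are told in electronic energy with zero-point energy and a barrier is measured from the complex of the two partners, save where something else is named. What does it cost to bend each partner into its transition-state shape? The electronic distortion energy of partner B at B3LYP-D3(BJ)/def2-SVP in the gas phase, 14.7 kcal/mol, is smaller than that of partner A, 17.4 kcal/mol. Against that cost stands an electronic interaction energy of -25.7 kcal/mol between the two distorted partners at the transition state at B3LYP-D3(BJ)/def2-SVP in the gas phase.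

How high is the climb? The calculation gives a barrier of 16.1 kcal/mol in electronic energy with zero-point energy above the complex of the two partners at ωB97M-V/def2-TZVP//B3LYP-D3(BJ)/def2-SVP in the gas phase.

And where does the step end? The path closes with a reaction energy of -25.6 kcal/mol in electronic energy with zero-point energy between the minima at the two ends of the path at ωB97M-V/def2-TZVP//B3LYP-D3(BJ)/def2-SVP in the gas phase.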